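Two bonds have to be made in `O=S(=O)(c1ccccc1)[N:4]=[N+:2]=[N-:6].CC(=O)[C:8]#[CH:1]>>CC(=O)[c:8]1[n:6][n:2][n:4](S(=O)(=O)c2ccccc2)[cH:1]1`: N4-C1 and N6-C8. No atom leaves either molecule, and nothing has to be broken outright. The step drawn here, read from left to right, is a 1,3-dipolar cycloaddition of an azide to an alkyne.

Of the two molecules, `[N-:6]=[N+:2]=[N:4]S(=O)(=O)c1ccccc1` is benzenesulfonyl azide: a phenyl ring on a sulfur that carries two oxygens, with the chain N4, N2, N6 attached to that sulfur through N4. As drawn, N4 is doubly bonded to N2 and N2 is doubly bonded to N6, with a formal positive charge on N2 and a formal negative charge on N6. The other molecule, `[CH:1]#[C:8]C(C)=O`, is a ketone with a methyl group on one side of the carbonyl carbon and the alkyne on the other. Its triple bond joins C8 and C1. C8 bears the acetyl group and C1 bears a hydrogen.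

N4, which bears the sulfonyl sulfur, goes to C1, the carbon with the hydrogen. N6, the terminal nitrogen, which bears no substituent, goes to C8, the carbon with the acetyl group. N2, the central nitrogen, takes no new partner. Three other links change without being cut: N4-N2, N2-N6 and C1-C8 are drawn as multiple bonds on the left and stand as bonds of a ring on the right. The product is a triazole, a new ring of five atoms closed by N4-C1 and N6-C8, with the formal charges gone. In it the phenylsulfonyl group stays on N4, the acetyl group stays on C8, and the hydrogen stays on C1, the ring atom between them.

Counted from the separated molecules: electronic energies, gas phase, geometries from B3LYP-D3(BJ)/def2-SVP throughout. -2.6 kcal/mol: by so much this step's barrier moves from M06-2X/def2-TZVP, 19.5 kcal/mol, to ωB97M-V/def2-TZVP, 16.9 kcal/mol. The class's own record, 132 steps computed alike: a median move of -2.7 kcal/mol, eight of ten from -3.2 kcal/mol to -2.3 kcal/mol: this step lies inside that span. What to allow for on a next step of this class computed alike: 0.5 kcal/mol around the barrier at M06-2X/def2-TZVP with the class's median added, as in eight of ten or more of these steps. This step's own sum, 16.8 kcal/mol, misses its barrier at ωB97M-V/def2-TZVP by 0.1 kcal/mol: within the allowance; without the median added the miss is 2.6 kcal/mol; this step is itself among the 132 steps counted.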